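Which bonds change in the step `C[S@:2]([CH2:9][CH3:1])=[N:8]S(=O)(=O)c1ccccc1>>[CH2:1]=[CH2:9].C[S:2][NH:8]S(=O)(=O)c1ccccc1`, and where does its computed barrier stand within its class? The step drawn here, read from left to right, is a syn elimination of a sulfilimine over five centres, the nitrogen taking the beta hydrogen, giving an alkene and a sulfenamide. The bond to be made is H1-N8, and the two bonds to be broken are H1-C1 and C9-S2. The reactant is a sulfilimine: S2 carries a methyl group, an ethyl group and a double bond to N8, and it is drawn as a stereocentre. In the ethyl group, C9 is the methylene carbon bonded to S2, and C1 is the methyl carbon, with H1 as one of its three hydrogens. N8 carries a phenylsulfonyl group and no hydrogen. The named atoms run N8, S2, C9, C1, H1 as an open chain. C1-C9 rises to a double bond, giving ethene as one product. The other product is the sulfenamide, in which S2 has two neighbours, its methyl group and N8, each joined by a single bond, and N8 bears the former H1 and the phenylsulfonyl group.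

As its zero a barrier has the reactant at its lowest located minimum; the level is B3LYP-D3(BJ)/def2-SVP throughout, and the kind of energy is electronic; the geometries are those optimised in the gas phase, and a solvent model enters by single-point energies on them. This step's barrier stands at 22.8 kcal/mol in the gas phase and at 27.3 kcal/mol in a conductor-like polarizable continuum model of acetonitrile, a shift of +4.5 kcal/mol with the change of medium. Among the steps counted for the class, 75 in all, the shift of the barrier has +3.2 kcal/mol as its median and +1.2 kcal/mol to +4.6 kcal/mol as the span of eight in ten; this step belongs to those counted and lies within that span. Turning to a further step of this class, its barrier in the gas phase plus 3.2 kcal/mol stands for the one in the conductor-like model of acetonitrile; the margin that goes with the estimate is 2.0 kcal/mol (so far does the span reach from its median); the margin is as wide as the shift scatters in the class and says nothing of a model's accuracy; at 2.0 kcal/mol the margin is over half of the median's 3.2 kcal/mol: the rule says which way the barrier shifts rather than how far. On the present step 22.8 kcal/mol plus 3.2 kcal/mol comes out at 26.0 kcal/mol; computed in the conductor-like model of acetonitrile, the barrier is 27.3 kcal/mol; the gap, 1.3 kcal/mol, lies inside the margin; without the 3.2 kcal/mol of the rule the gap is 4.5 kcal/mol. This step's gas-phase barrier is better taken from ωB97M-V/def2-TZVP, which on the same geometries gives 34.3 kcal/mol.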